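`CC(C)/[CH:2]=[S+:8]/[O-:1].C[C:7](C(F)(F)F)=[CH2:9]`

One group differs: the substituent on C7 of the alkene is trifluoromethyl in `[CH2:9]=[C:7](C)C(F)(F)F` and methoxy in `[CH2:9]=[C:7](C)OC`. C7 also carries a methyl group in both. The other molecule is the same each time, `CC(C)/C=[S+]/[O-]`. Drawn with labels, the trifluoromethyl case is `CC(C)/[CH:2]=[S+:8]/[O-:1].C[C:7](C(F)(F)F)=[CH2:9]>>CC(C)[C@@H:2]1[S:8][O:1][C@:7](C)(C(F)(F)F)[CH2:9]1`. Two bonds form, C2-C9 and O1-C7, and a ring of five atoms closes: C2, S8, O1, C7, C9. So the varied group sits directly on an atom that gains a bond: C7.

Open points for later me. How high is the barrier with each group? What happens at O1-C7, the new bond at the carbon carrying the group? And at C2-C9? Where does the step end?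

Conventions for these notes: the level is ωB97M-V/def2-TZVP//B3LYP-D3(BJ)/def2-SVP in the gas phase, the energies are given in electronic energy and a barrier is counted from the separated molecules, unless something else is named. With the two groups set side by side, from the methoxy member to the trifluoromethyl member the barrier in electronic energy above the separated molecules at ωB97M-V/def2-TZVP//B3LYP-D3(BJ)/def2-SVP in the gas phase goes up by 2.7 kcal/mol, from 15.5 kcal/mol to 18.2 kcal/mol. Beside that stands a second pair of barriers: the barrier in electronic energy above the separated molecules at B3LYP-D3(BJ)/def2-SVP in the gas phase for the trifluoromethyl member, 6.9 kcal/mol, is higher than that for the methoxy member, 3.7 kcal/mol.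

Now inside the transition states. In both members the reacting atoms form a ring of five atoms, exo with methyl as the reference group. For everything on bonds and atoms from here on, the charges are IAO charges and the bond orders are of Wiberg's kind, in the IAO basis, at B3LYP-D3(BJ)/def2-SVP.

The group sits on C7. The bond to look at is then O1-C7: how far has it come in each member? The share of its change in bond order that O1-C7 has made at the transition state of the trifluoromethyl member, 28%, is larger than that at the transition state of the methoxy member, 17%. Then, inside the methoxy member, the two new bonds set against each other: at the transition state of the methoxy member, O1-C7 is less advanced than C2-C9. Next stop, the other new bond and the carbon at its end: the two members are about the same in the share of its change in bond order that C2-C9 has made and the charge on C2, all at the transition state. Where do the saddle points sit on the path? The transition state is early in both members.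

Where does the step end? The reaction energy in electronic energy between the separate, relaxed molecules of the two sides at ωB97M-V/def2-TZVP//B3LYP-D3(BJ)/def2-SVP in the gas phase for the trifluoromethyl member, -37.4 kcal/mol, is higher than that for the methoxy member, -38.9 kcal/mol.

Back to the atoms of the new bonds, one at a time. At C7, the carbon carrying the group, the charge on C7 at the transition state of the methoxy member, 0.27 e, is more positive than that at the transition state of the trifluoromethyl member, 0.04 e. At C9, the methylene end of the alkene, the charge on C9 at the transition state of the methoxy member, -0.33 e, is more negative than that at the transition state of the trifluoromethyl member, -0.30 e. Then O1, the atom that bonds to C7: the charge on O1 at the transition state of the trifluoromethyl member, -0.72 e, is more positive than that at the transition state of the methoxy member, -0.83 e.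

Does the charge on O1 go along with the barrier here?

In this pair the lower barrier in electronic energy above the separated molecules at ωB97M-V/def2-TZVP//B3LYP-D3(BJ)/def2-SVP in the gas phase goes with the more negative charge on O1 at the transition state.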